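`C[N+:5](=[CH2:8])[CH-:10]/[CH:1]=[C:9](/c1cccc([N+](=O)[O-])c1)[CH3:2]`

Note for later, working from the drawing. N5 carries a methyl group, the methylene carbon C8 through a double bond, and C10. The positive charge is drawn on N5 and the negative charge on C10. C10 is joined to C1, C1 is double-bonded to C9, and C9 carries two groups: the nitrophenyl ring, with its nitro group meta to C9, and the methyl group C2. H2 is one of the three hydrogens on C2. C8 has two hydrogens as drawn, while C10 and C1 have one each. The chain between the two carbons that matter runs C2, C9, C1, C10, N5, C8, which makes six atoms.

The reaction as drawn: `C[N+:5](=[CH2:8])[CH-:10]/[CH:1]=[C:9](/c1cccc([N+](=O)[O-])c1)[CH3:2]>>C[N:5]([CH3:8])/[CH:10]=[CH:1]\[C:9](c1cccc([N+](=O)[O-])c1)=[CH2:2]`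

As drawn, from left to right, this step is a [1,6] shift of hydrogen from a methyl group, cis to the dipole on the far carbon of the vinyl group, to the methylene end of a vinyl azomethine ylide, giving an N-methyl-1-aminodiene.

Reading the two sides against each other, H2-C2 breaks and H2-C8 forms. C8 becomes a methyl group on N5, and the methyl group already on N5 is the same in both drawings. C2-C9 rises to a double bond, which gives the methylene end on C9. C9-C1 drops to a single bond, C1-C10 rises to a double bond, and N5-C8 drops to a single bond. The charges on N5 and C10 are gone from the drawing of the product.

Now the path. The setting, unless another is named: electronic energy, B3LYP-D3(BJ)/def2-SVP, the gas phase, with a barrier measured from the minimum at the reactant end of the path. Bond orders are Wiberg bond orders in the IAO basis.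

Start with H2 and its distances to C8 and C2. The point at 25% of the stretch of the path in which the bonds change has an electronic energy at B3LYP-D3(BJ)/def2-SVP in the gas phase of 2.4 kcal/mol above the minimum at the reactant end of the path, with 1.69 Å for H2-C8 (bond order 0.19), 1.17 Å for H2-C2 (0.74).

Where does the transition state lie, with H2 passing from C2 to C8? The transition state comes at 40% of the stretch of the path in which the bonds change.

How high is the saddle point that takes H2 from C2 to C8? The climb comes out as a barrier of 3.3 kcal/mol at B3LYP-D3(BJ)/def2-SVP in the gas phase, in electronic energy, above the minimum at the reactant end of the path, beside a barrier of 5.1 kcal/mol at ωB97M-V/def2-TZVP//B3LYP-D3(BJ)/def2-SVP in the gas phase, in electronic energy, above the minimum at the reactant end of the path.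

Going by H2-C2 and H2-C8, is this transition state early or late? Early or late is judged here by the bond orders: on average the two forming and breaking bonds have come 35% of their way at the transition state (early under 40%, late over 60%), which makes it early; the place on the way, in per cent of the stretch, is a second measure.

Then to H2-C8 and H2-C2 once more. The point at 75% of the stretch of the path in which the bonds change has an electronic energy at B3LYP-D3(BJ)/def2-SVP in the gas phase of 10.2 kcal/mol below the minimum at the reactant end of the path, with 1.12 Å for H2-C8 (bond order 0.83), 1.75 Å for H2-C2 (0.11).

The path goes on beyond the point at 75% of that stretch: the energy there is still 9.7 kcal/mol above the minimum at the product end of the path. The step has a -19.9 kcal/mol reaction energy at B3LYP-D3(BJ)/def2-SVP in the gas phase, in electronic energy, between the minima at the two ends of the path.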